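Which groups sit on the reacting atoms in `CC(C)(C)[O-:7].C[C@@H]1[CH2:6][O:5]1>>C[C@H]([CH2:6][O:7]C(C)(C)C)[O-:5]`? O7 carries the negative charge and is bound to a tertiary carbon with three methyl groups. The other partner holds a three-membered ring of two carbons and one oxygen. C6 is the methylene end of that ring, O5 is its oxygen, and the second ring carbon bears a methyl group.

Which bonds change? O7-C6 forms and C6-O5 breaks. On the right, O5 carries the charge and remains on the methyl-bearing carbon. The step drawn here, read from left to right, is a ring opening of an epoxide by an anionic nucleophile.

What might one foresee for the climb from these structures alone? The forecaster reasoned that the three methyl groups around O7 would hinder the approach to C6 and raise the barrier. The forecaster expected the opening of the ring to help C6-O5 break. The forecaster judged the departing oxygen a poor leaving group.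

And for the whole step? The forecaster reasoned that opening the ring should pay out its stored energy. It thought the move of charge from an oxygen on a tertiary carbon to one on a secondary carbon would cost a little. It expected better solvation of the more open anion to repay part of that cost. A clearly downhill step should result.

How high is the barrier? For this question, what follows is electronic energy at ωB97M-V/def2-TZVP on geometries from B3LYP-D3(BJ)/ma-def2-SVP (with p functions on hydrogen) in a conductor-like polarizable continuum model of methanol wherever nothing else is named, with each barrier counted from the separated molecules; the geometries were optimised in that medium too. The calculation finds a barrier in electronic energy above the separated molecules at ωB97M-V/def2-TZVP//B3LYP-D3(BJ)/ma-def2-SVP (with p functions on hydrogen) in a conductor-like polarizable continuum model of methanol that comes to 12.3 kcal/mol. The blind forecast of 22.0 kcal/mol for the barrier in electronic energy above the separated molecules at ωB97M-V/def2-TZVP//B3LYP-D3(BJ)/ma-def2-SVP (with p functions on hydrogen) in a conductor-like polarizable continuum model of methanol was 9.7 kcal/mol too high.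

What happens as the kind of energy changes? The first correction brings a barrier in electronic energy with zero-point energy above the separated molecules at ωB97M-V/def2-TZVP//B3LYP-D3(BJ)/ma-def2-SVP (with p functions on hydrogen) in a conductor-like polarizable continuum model of methanol that comes to 12.7 kcal/mol. Next comes a barrier in enthalpy above the separated molecules at ωB97M-V/def2-TZVP//B3LYP-D3(BJ)/ma-def2-SVP (with p functions on hydrogen) in a conductor-like polarizable continuum model of methanol that comes to 12.7 kcal/mol.

The next quantity is the one that enters the rate constant of a step: the difference between the transition state and the starting point at a given temperature and pressure. For this saddle point the value is a barrier in free energy (harmonic, 1 atm) above the separated molecules at ωB97M-V/def2-TZVP//B3LYP-D3(BJ)/ma-def2-SVP (with p functions on hydrogen) in a conductor-like polarizable continuum model of methanol that comes to 23.1 kcal/mol. A different treatment of the vibrations yields a barrier in free energy (low modes after Grimme, 1 atm) above the separated molecules at ωB97M-V/def2-TZVP//B3LYP-D3(BJ)/ma-def2-SVP (with p functions on hydrogen) in a conductor-like polarizable continuum model of methanol that comes to 23.9 kcal/mol.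

Does the standard state matter as well? Changing it gives a barrier in free energy (harmonic, 1 M) above the separated molecules at ωB97M-V/def2-TZVP//B3LYP-D3(BJ)/ma-def2-SVP (with p functions on hydrogen) in a conductor-like polarizable continuum model of methanol that comes to 21.2 kcal/mol. The same change on the other treatment gives a barrier in free energy (low modes after Grimme, 1 M) above the separated molecules at ωB97M-V/def2-TZVP//B3LYP-D3(BJ)/ma-def2-SVP (with p functions on hydrogen) in a conductor-like polarizable continuum model of methanol that comes to 22.0 kcal/mol.

From where is the climb counted? The two partners also meet ahead of the step, and from that meeting point the calculation has a barrier in electronic energy above the complex of the two partners at ωB97M-V/def2-TZVP//B3LYP-D3(BJ)/ma-def2-SVP (with p functions on hydrogen) in a conductor-like polarizable continuum model of methanol that comes to 15.3 kcal/mol. The same zero yields a barrier in enthalpy above the complex of the two partners at ωB97M-V/def2-TZVP//B3LYP-D3(BJ)/ma-def2-SVP (with p functions on hydrogen) in a conductor-like polarizable continuum model of methanol that comes to 14.4 kcal/mol. Thermal corrections then bring a barrier in free energy (harmonic, 1 atm) above the complex of the two partners at ωB97M-V/def2-TZVP//B3LYP-D3(BJ)/ma-def2-SVP (with p functions on hydrogen) in a conductor-like polarizable continuum model of methanol that comes to 18.2 kcal/mol. The other treatment of the vibrations leaves a barrier in free energy (low modes after Grimme, 1 atm) above the complex of the two partners at ωB97M-V/def2-TZVP//B3LYP-D3(BJ)/ma-def2-SVP (with p functions on hydrogen) in a conductor-like polarizable continuum model of methanol that comes to 16.5 kcal/mol.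

How far apart do the two zeros lie? Counted from the complex of the two partners the barrier in electronic energy at B3LYP-D3(BJ)/ma-def2-SVP (with p functions on hydrogen) in a conductor-like polarizable continuum model of methanol is 2.0 kcal/mol higher than counted from the separated molecules. Keep basis-set superposition in mind: with a double-zeta basis, partners that sit close use each other's basis functions, so the complex and the saddle point both come out a few kcal/mol too low relative to the separated molecules.

Where does the step lead? The two sides differ by a reaction energy in electronic energy between the separate, relaxed molecules of the two sides at ωB97M-V/def2-TZVP//B3LYP-D3(BJ)/ma-def2-SVP (with p functions on hydrogen) in a conductor-like polarizable continuum model of methanol that comes to -26.7 kcal/mol. On this balance, the blind forecast of -20.0 kcal/mol for the reaction energy in electronic energy between the separate, relaxed molecules of the two sides at ωB97M-V/def2-TZVP//B3LYP-D3(BJ)/ma-def2-SVP (with p functions on hydrogen) in a conductor-like polarizable continuum model of methanol was 6.7 kcal/mol too high. The path itself spans a reaction energy in electronic energy between the minima at the two ends of the path at ωB97M-V/def2-TZVP//B3LYP-D3(BJ)/ma-def2-SVP (with p functions on hydrogen) in a conductor-like polarizable continuum model of methanol that comes to -21.4 kcal/mol. The geometry level has a reaction energy in electronic energy between the minima at the two ends of the path at B3LYP-D3(BJ)/ma-def2-SVP (with p functions on hydrogen) in a conductor-like polarizable continuum model of methanol that comes to -24.2 kcal/mol.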